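The path begins at its reactant end, where no bond has started to change and the two molecules stand as drawn in `C[c:11]1[n:5][n:8][cH:3][n:10][n:9]1.c1ccc(S[CH:7]=[CH2:4])cc1>>C[C@:11]12[N:5]=[N:8][C@H:3]([N:10]=[N:9]1)[C@@H:7](Sc1ccccc1)[CH2:4]2`. The step drawn here, read from left to right, is a Diels-Alder reaction of an azine with an alkene.

The azine, `C[c:11]1[n:5][n:8][cH:3][n:10][n:9]1`, is a six-membered ring of four nitrogen atoms and two carbon atoms. The ring runs C11, N5, N8, C3, N10, N9 and back to C11. The nitrogen atoms therefore come in two adjacent pairs, N5 with N8 and N9 with N10, and each pair links C11 to C3. C11 bears a methyl group, and C3 bears a hydrogen atom. Each of these two carbon atoms has two ring nitrogen atoms as neighbours: N5 and N9 at C11, N8 and N10 at C3.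

The alkene, `c1ccc(S[CH:7]=[CH2:4])cc1`, has two carbon atoms in its double bond. C7 bears one hydrogen atom and a sulfur atom, and that sulfur atom carries a phenyl ring. C4 is a methylene end with two hydrogen atoms and no other group.

Two bonds form in this step, and none breaks as drawn. C11-C4 forms between the methyl-bearing ring carbon and the methylene end. C3-C7 forms between the ring carbon that bears hydrogen and the sulfur-bearing carbon. The methyl group thus stands on the new bond C11-C4, and the sulfur atom stands next to the new bond C3-C7, on C7.

The remaining changes lie within the two partners. C4-C7 drops to a single bond. N5-N8 and N9-N10 each rise to a double bond. C11-N5, C11-N9, N10-C3 and N8-C3 each drop to a single bond.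

Nothing leaves in this step: every atom of both partners is present in the product, `C[C@:11]12[N:5]=[N:8][C@H:3]([N:10]=[N:9]1)[C@@H:7](Sc1ccccc1)[CH2:4]2`. That product is bridged. C11 and C3 are its bridgeheads, and three bridges of two atoms each join them: N5-N8, N9-N10 and C4-C7. C11 now carries the methyl group, N5, N9 and C4. C3 carries its hydrogen atom, N8, N10 and C7. C7 keeps its sulfur atom and its hydrogen atom, and C4 keeps its two hydrogen atoms.

At B3LYP-D3(BJ)/def2-SVP in the gas phase: electronic energies, counted from the complex of the two partners; a bond's progress is the share made of its change in Wiberg bond order between the path's two ends. This step's barrier is 17.6 kcal/mol and its reaction energy -12.5 kcal/mol. The saddle point has C11-C4 at 2.03 Å (bond order 0.45) and C3-C7 at 2.23 Å (bond order 0.32). On the mean the two forming bonds have come 41% of their way at the saddle point; the 210 steps of its class computed alike show a median of 42%, eight of ten between 39% and 44%: this step lies inside that span. These steps split at their median reaction energy, -7.0 kcal/mol: the more downhill half has its saddle points at a median of 41%, the other half at 43%: in this class the bonds have come less far at the saddle points of the more downhill steps; this step is of the more downhill half. Its class beside two others computed alike, in the order of their median reaction energies; each gives that median and the median of how far the bonds have come at the saddle points: a diimide reduction of an alkene, 222 steps: -71.4 kcal/mol, 21%; a ring closure of an alpha-diazoimine to a 1,2,3-triazole, 54 steps: -22.4 kcal/mol, 20%; this step's class, 210 steps: -7.0 kcal/mol, 42%. A next step of this step's class has 3 points to allow for around the class's median: eight of ten or more of its steps keep within that; less far the more downhill that next step is. This step's reaction energy is better taken from ωB97M-V/def2-TZVP, which on the same geometries gives -17.7 kcal/mol. At ωB97M-V/def2-TZVP the median reaction energy for this step's class would be about -13 kcal/mol in place of -7.0 kcal/mol.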